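Look at `CC(C)(C)O[C:5]1=[C:7](F)[C:8](=[O:2])[C:6](=[O:10])[O:4]1` and read off what sits where. The ring has five atoms. C6 carries the carbonyl oxygen O10, C8 carries the carbonyl oxygen O2, C7 bears the fluorine, and C5 bears the tert-butoxy group. In `CC[C:5]1=[C:7](F)[C:8](=[O:2])[C:6](=[O:10])[O:4]1` an ethyl group stands on C5, and everything else is the same.

What has to happen? Take the reaction as drawn: `CC(C)(C)O[C:5]1=[C:7](F)[C:8](=[O:2])[C:6](=[O:10])[O:4]1>>CC(C)(C)O[C:5]([C:7](F)=[C:8]=[O:2])=[O:4].[C-:6]#[O+:10]`. Two bonds break, O4-C6 and C6-C8, and C6 leaves with O10 as carbon monoxide. In the open chain that remains, O4-C5 rises to a double bond, C7-C5 drops to a single bond and C8-C7 rises to a double bond; in the carbon monoxide, C6-O10 rises to a triple bond. Where does the varied group stand? C5 is the end of neither breaking bond, but it is joined to O4, which is.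

From the structures alone, the forecaster reasoned that C5 would take on positive, carbonyl-like character as O4-C6 stretched. The forecaster expected the oxygen of the tert-butoxy group to help that centre, and it reasoned that an ester carbon in the product would be the more stabilized arrangement. The ethyl group would offer little extra help and would leave a plain ketone. The forecaster thought that conjugation already present in the tert-butoxy ring would cut into that advantage. The forecaster concluded that the tert-butoxy member would have the lower barrier, and it guessed a size for the gap.

The setting, unless another is named: electronic energy, ωB97M-V/def2-TZVP//B3LYP-D3(BJ)/def2-SVP, the gas phase; a barrier is measured from the reactant at its lowest located minimum. On direction, the blind forecast that the tert-butoxy member would have the lower barrier holds: the barrier in electronic energy above the reactant at its lowest located minimum at ωB97M-V/def2-TZVP//B3LYP-D3(BJ)/def2-SVP in the gas phase for the tert-butoxy member, 20.5 kcal/mol, is lower than that for the ethyl member, 31.1 kcal/mol. The blind forecast of 3.0 kcal/mol for the gap by which the tert-butoxy member would lie below the other, both barriers taken in electronic energy above the reactant at its lowest located minimum at ωB97M-V/def2-TZVP//B3LYP-D3(BJ)/def2-SVP in the gas phase, came out 7.6 kcal/mol too small. In the calculation, the barrier in electronic energy above the reactant at its lowest located minimum at ωB97M-V/def2-TZVP//B3LYP-D3(BJ)/def2-SVP in the gas phase of the tert-butoxy member lies 10.6 kcal/mol below that of the ethyl member.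

What does each transition state look like? O4 is the atom joined to C5. The bond to ask about now is O4-C6. O4-C6 at the transition state of the ethyl member, 2.22 Å, and that bond at the transition state of the tert-butoxy member, 2.20 Å, are about the same. And the other breaking bond? C6-C8 at the transition state of the tert-butoxy member, 2.09 Å, is shorter than that bond at the transition state of the ethyl member, 2.21 Å.

Next come the bond orders: the bond orders are of Wiberg's kind, in the IAO basis, at B3LYP-D3(BJ)/def2-SVP. On average the two breaking bonds stand at 72% of their change in bond order at the transition state of the tert-butoxy member, and on average the two breaking bonds stand at 77% of their change in bond order at the transition state of the ethyl member. At the transition state of the tert-butoxy member, O4-C6 is further along than C6-C8. Along the path, the transition state is late in both members. How evenly do the two bonds change? The synchronicity at the transition state of the tert-butoxy member, 0.85, is smaller than that at the transition state of the ethyl member, 0.91.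

Where does the step end? The reaction energy in electronic energy between the separate, relaxed molecules of the two sides at ωB97M-V/def2-TZVP//B3LYP-D3(BJ)/def2-SVP in the gas phase for the ethyl member, 21.1 kcal/mol, is higher than that for the tert-butoxy member, 9.0 kcal/mol.

Which distance at the transition state goes with the barrier in this pair?

In this pair the lower barrier in electronic energy above the reactant at its lowest located minimum at ωB97M-V/def2-TZVP//B3LYP-D3(BJ)/def2-SVP in the gas phase goes with the shorter C6-C8 distance at the transition state.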